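In `CC(C)(C1CC1)[C:6]#[CH:4].C[BH:9]C>>CC(C)(C1CC1)/[CH:6]=[CH:4]/[B:9](C)C`, the alkyne is a hydrocarbon whose carbon-carbon triple bond stands at the end of its chain. Its terminal carbon C4 carries one hydrogen atom and nothing else besides the triple bond, while the inner alkyne carbon C6 is joined to a quaternary carbon. That quaternary carbon bears two methyl groups and a cyclopropyl group, and it has no hydrogen of its own. The cyclopropyl ring has three carbon atoms and is attached directly to the quaternary carbon. The other molecule is dimethylborane, a small molecule whose boron atom B9 is joined to three atoms: the carbons of two methyl groups and the hydrogen H9. The boron atom attaches to the terminal carbon, and the new bond C4-B9 forms. The hydrogen H9 passes from boron to the inner carbon: B9-H9 breaks and the new bond C6-H9 forms. The triple bond C4-C6 becomes a double bond. In the product, C4 bears the dimethylboryl group and C6 bears the former H9, with the boron group and the quaternary carbon drawn on opposite sides of the new double bond.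

32 reactions that we have computed ourselves make up a card (a summary in numbers, counted over reactions of one class) of this reaction's class: each is, as drawn, a hydroboration of an alkyne by a free monomeric borane, boron and hydrogen adding to one side over four centres; without exception they pair a terminal alkyne with dimethylborane, or methoxyethyne with catecholborane; of each the card counts the path that forms the new stereogenic double bond in the (E) form. Energies are electronic energies at ωB97M-V/def2-TZVP//B3LYP-D3(BJ)/def2-SVP in the gas phase; a barrier counts from the separated molecules. 1.6 kcal/mol is the card's median barrier, and 0.0 kcal/mol to 3.4 kcal/mol holds eight of ten of its barriers. Tried on its own members, each left out in turn, the median of the others misses the calculated barrier by 1.6 kcal/mol on the mean; 84% of these estimates lie within two kcal/mol. The other members' median gives this reaction 1.6 kcal/mol. This reaction's own calculation finds a barrier of 1.0 kcal/mol. The range of eight in ten of the card's barriers has this one inside it. The estimate stands 0.6 kcal/mol too high, which is smaller than the 1.6 kcal/mol that the card errs by on the mean. At the saddle point, in eight of ten of the card's reactions C4-B9 measures between 1.74 Å and 1.82 Å; the card's estimate is 1.77 Å, the calculated length 1.78 Å; in eight of ten of the card's reactions C6-H9 measures between 1.85 Å and 1.97 Å; the card's estimate is 1.87 Å, the calculated length 1.94 Å; in eight of ten of the card's reactions B9-H9 measures between 1.23 Å and 1.25 Å; the card's estimate is 1.25 Å, the calculated length 1.24 Å.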